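Notes to self on `C[Se@:2](=[O:6])[CH2:1][CH:3]1CCCC1>>C[Se:2][OH:6].C1CC[C:3](=[CH2:1])C1`. Start with what is drawn. Se2 carries a methyl group, the oxygen O6 and the methylene carbon C1. C1 is bonded to C3, a carbon of a cyclopentane ring, and C3 carries the single hydrogen H3. So O6 and H3 stand at the two ends of the chain O6, Se2, C1, C3, H3. In the step H3-O6 forms, H3-C3 breaks and C1-Se2 breaks. C3-C1 rises to a double bond and Se2-O6 drops to a single bond. At the transition state the reacting atoms form a ring of five atoms. The products are `C[Se]O` and `C=C1CCCC1`, the second with its methylene group outside the ring.

What would one expect from the structures alone? The forecaster reasoned that the carbon-selenium bond should be weak and long. It reasoned that the polarised oxygen should act as a good internal base. The forecaster thought that the substitution at C3 would help the developing alkene, and that bringing O6 up to H3 would cost only some conformational energy. A low climb was therefore expected. For the reaction energy the forecaster argued that a new pi bond and a new oxygen-hydrogen bond would be paid for by two sigma bonds and by the selenium-oxygen double-bond character. It guessed a slightly negative value close to thermoneutral.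

Convention for the energies: what follows is electronic energy at ωB97M-V/def2-TZVP on geometries from B3LYP-D3(BJ)/def2-SVP in the gas phase wherever nothing else is named, with each barrier counted from the reactant at its lowest located minimum. For the saddle point the calculation finds a barrier in electronic energy above the reactant at its lowest located minimum at ωB97M-V/def2-TZVP//B3LYP-D3(BJ)/def2-SVP in the gas phase that comes to 26.6 kcal/mol. The blind forecast of 20.0 kcal/mol for the barrier in electronic energy above the reactant at its lowest located minimum at ωB97M-V/def2-TZVP//B3LYP-D3(BJ)/def2-SVP in the gas phase lies 6.6 kcal/mol under the calculated value. The two sides of the equation are linked by a -0.4 kcal/mol reaction energy in electronic energy between the separate, relaxed molecules of the two sides at ωB97M-V/def2-TZVP//B3LYP-D3(BJ)/def2-SVP in the gas phase. On that quantity, the blind forecast of -3.0 kcal/mol for the reaction energy in electronic energy between the separate, relaxed molecules of the two sides at ωB97M-V/def2-TZVP//B3LYP-D3(BJ)/def2-SVP in the gas phase lies 2.6 kcal/mol under the calculated value.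

Now the kinds of energy. Zero-point energy is the vibrational energy that a molecule keeps even in its lowest vibrational state. Including it, going from electronic energy to electronic energy with zero-point energy at B3LYP-D3(BJ)/def2-SVP in the gas phase lowers the barrier, counted from the reactant at its lowest located minimum, by 3.6 kcal/mol. Next, going from electronic energy to enthalpy at B3LYP-D3(BJ)/def2-SVP in the gas phase lowers the barrier, counted from the reactant at its lowest located minimum, by 3.8 kcal/mol. With the free energy one arrives at a barrier in free energy (harmonic, 1 atm) above the reactant at its lowest located minimum at ωB97M-V/def2-TZVP//B3LYP-D3(BJ)/def2-SVP in the gas phase that comes to 23.4 kcal/mol. Treating the low modes differently and changing the standard state leaves a barrier in free energy (low modes after Grimme, 1 M) above the reactant at its lowest located minimum at ωB97M-V/def2-TZVP//B3LYP-D3(BJ)/def2-SVP in the gas phase that comes to 23.4 kcal/mol.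

Same geometries, other levels: the barrier in electronic energy above the reactant at its lowest located minimum in the gas phase, always with the saddle point and the minima on both sides as optimised at B3LYP-D3(BJ)/def2-SVP, comes to 18.8 kcal/mol at B3LYP-D3(BJ)/def2-SVP, 21.4 kcal/mol at B3LYP-D3(BJ)/def2-TZVP, 24.3 kcal/mol at ωB97X-D/def2-SVP and 26.6 kcal/mol at ωB97M-V/def2-TZVP. Solvent models come at the end. For toluene, going from the gas phase to the SMD (solvation model based on density) continuum model of toluene at B3LYP-D3(BJ)/def2-SVP, in electronic energy, raises the barrier, counted from the reactant at its lowest located minimum, by 1.2 kcal/mol. For acetonitrile, going from the gas phase to the SMD (solvation model based on density) continuum model of acetonitrile at B3LYP-D3(BJ)/def2-SVP, in electronic energy, raises the barrier, counted from the reactant at its lowest located minimum, by 2.7 kcal/mol.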